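How much does the barrier of this step differ from one level of theory to another?

Let us start from the drawing, because every level describes these same atoms: `Cl[C:9]#[N+:5][O-:3].c1coc([C:6]2=[CH:1]CCCC2)n1>>Cl[C:9]1=[N:5][O:3][C@:6]2(c3ncco3)CCCC[C@H:1]12`. On the left, C9 carries a chlorine and a triple bond to N5. N5 bears a formal positive charge and is joined to O3, which bears a formal negative charge. In the other molecule, a six-membered carbon ring holds the double bond C1-C6. C6 carries a five-membered ring containing oxygen and nitrogen, attached through the carbon between those two atoms, while C1 carries one hydrogen and the next ring carbon.

As drawn, from left to right, this step is a 1,3-dipolar cycloaddition of a nitrile oxide to an alkene.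

Two bonds form, C9-C1 and O3-C6, while C1-C6 drops to a single bond and C9-N5 drops to a double bond. In the product, C6 is bonded to O3 and keeps its five-membered substituent, while C1 is bonded to C9, which keeps its chlorine. At the saddle point the reacting atoms form a ring of five atoms.

The saddle point and the minima on both sides were optimised at B3LYP-D3(BJ)/def2-SVP, and each other level is a single-point calculation on those structures. That leaves three questions. How high is the barrier at the geometry's own level? What do the other levels give? And how large is each shift?

Energies are given in electronic energy at B3LYP-D3(BJ)/def2-SVP in the gas phase and a barrier is counted from the separated molecules, unless something else is named. For the step as drawn, the calculation finds a barrier that comes to 3.7 kcal/mol above the separated molecules, in electronic energy at B3LYP-D3(BJ)/def2-SVP in the gas phase. Alongside it stands a -48.4 kcal/mol reaction energy between the separate, relaxed molecules of the two sides, in electronic energy at B3LYP-D3(BJ)/def2-SVP in the gas phase.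

Now take the level whose name stands nearest in the list, B3LYP/def2-SVP. Here the step has a barrier that comes to 12.3 kcal/mol above the separated molecules, in electronic energy at B3LYP/def2-SVP//B3LYP-D3(BJ)/def2-SVP in the gas phase. Its energy of reaction is a -39.7 kcal/mol reaction energy between the separate, relaxed molecules of the two sides, in electronic energy at B3LYP/def2-SVP//B3LYP-D3(BJ)/def2-SVP in the gas phase. What is the shift against the reference? With B3LYP-D3(BJ)/def2-SVP as the reference, B3LYP/def2-SVP//B3LYP-D3(BJ)/def2-SVP gives a barrier, counted from the separated molecules, that is 8.6 kcal/mol higher, in electronic energy in the gas phase.

The remaining level uses another functional with the same basis set: ωB97X-D/def2-SVP. For this one, the step has a barrier that comes to 8.6 kcal/mol above the separated molecules, in electronic energy at ωB97X-D/def2-SVP//B3LYP-D3(BJ)/def2-SVP in the gas phase. The energy of reaction comes out as a -55.2 kcal/mol reaction energy between the separate, relaxed molecules of the two sides, in electronic energy at ωB97X-D/def2-SVP//B3LYP-D3(BJ)/def2-SVP in the gas phase. Last comes the shift for this level: with B3LYP-D3(BJ)/def2-SVP as the reference, ωB97X-D/def2-SVP//B3LYP-D3(BJ)/def2-SVP gives a barrier, counted from the separated molecules, that is 4.9 kcal/mol higher, in electronic energy in the gas phase.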